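At the reactant end of the path stand the cyclohexadiene `C[C:8]1=[CH:12][CH2:13][CH2:5][CH:7]=[C:10]1c1ccco1` and the alkyne `[CH:2]#[CH:9]`. The step is drawn as `C[C:8]1=[CH:12][CH2:13][CH2:5][CH:7]=[C:10]1c1ccco1.[CH:2]#[CH:9]>>C[c:8]1[cH:12][cH:13][cH:5][cH:7][c:10]1-c1ccco1.[CH2:2]=[CH2:9]`. The step drawn here, read from left to right, is a transfer of two hydrogens from a cyclohexadiene to an alkyne, drawn as one step.

The six-membered ring of the cyclohexadiene holds two double bonds, one between C8 and C12 and one between C7 and C10. C8 carries a methyl group, C10 carries a furan ring, and a single bond joins C8 to C10. The other two ring carbons, C13 and C5, are neighbours. Each of them is a methylene carbon, and each gives up one hydrogen: H13 leaves C13 and H5 leaves C5. In the alkyne, a triple bond joins C2 and C9, and each of these carbons bears one hydrogen. Two bonds break, H13-C13 and C5-H5, and two form, H13-C2 and H5-C9. Both hydrogens thus arrive on the same molecule, so the alkyne is turned into the alkene `C=C`. The six-membered ring becomes the benzene ring of `C[c:8]1[cH:12][cH:13][cH:5][cH:7][c:10]1-c1ccco1`, with the methyl group and the furan ring still on C8 and C10. C13-C5, drawn single on the left, gains double-bond character on the right.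

Energies now enter the account. Unless something else is named, an energy here is an electronic energy at B3LYP-D3(BJ)/def2-SVP in the gas phase and a barrier is counted from the complex of the two partners. The bond orders are of Wiberg's kind, in the IAO basis.

Where on the path does the transition state lie? The transition state is reached at 49% of the stretch of the path in which the bonds change. The atoms to watch there are H13, between C13 and C2, and H5, between C5 and C9. 49% of the way along the stretch of the path in which the bonds change, the electronic energy at B3LYP-D3(BJ)/def2-SVP in the gas phase lies 28.6 kcal/mol above the complex of the two partners; H13-C2 measures 1.52 Å (bond order 0.31), H5-C9 measures 1.50 Å (0.32), H13-C13 measures 1.25 Å (0.62), C5-H5 measures 1.26 Å (0.60). The climb to this saddle point comes out as a barrier of 28.6 kcal/mol above the complex of the two partners, in electronic energy at B3LYP-D3(BJ)/def2-SVP in the gas phase, and beside it stands a barrier of 37.9 kcal/mol above the complex of the two partners, in electronic energy at ωB97M-V/def2-TZVP//B3LYP-D3(BJ)/def2-SVP in the gas phase.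

How far have the four bonds come at this saddle point? The four forming and breaking bonds have made 34% of their change in bond order at the transition state, on average: by that measure (under 40% early, over 60% late) it is early; where it lies on the way, in per cent of the stretch, is another measure. The path runs in one stage.

Do the bonds change together or one after the other? Along the path H5-C9 and H13-C2 change together, and along the path C5-H5 and H13-C13 change together. And how does a breaking bond stand against a forming one at the transition state? At the transition state, H13-C13 and H13-C2 are about equally far along, and at the transition state, C5-H5 and H13-C2 are about equally far along.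

Past the saddle point, the atoms to look at are again C2 and C9 on one side, C13 and C5 on the other. 74% of the way along the stretch of the path in which the bonds change, the electronic energy at B3LYP-D3(BJ)/def2-SVP in the gas phase lies 4.9 kcal/mol below the complex of the two partners; H13-C2 measures 1.14 Å (bond order 0.80), H5-C9 measures 1.13 Å (0.81), H13-C13 measures 1.64 Å (0.14), C5-H5 measures 1.64 Å (0.13). The path goes on beyond the point at 74% of that stretch: the energy there is still 49.2 kcal/mol above the minimum at the product end of the path. The step as a whole comes to a reaction energy of -54.1 kcal/mol between the minima at the two ends of the path, in electronic energy at B3LYP-D3(BJ)/def2-SVP in the gas phase.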